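`Cl[C:5]1=[CH:8][CH:6]=[CH:3]C1.O=C[C:9](Br)=[CH2:1]`

Six carbon atoms, C5, C8, C6, C3, C9 and C1, make up the ring of reacting atoms at the saddle point, which is endo, with the aldehyde partner s-cis. Four of them come from the diene `ClC1=CC=CC1`, labelled `Cl[C:5]1=[CH:8][CH:6]=[CH:3]C1`, where C5 bears chlorine. The other two come from `C=C(Br)C=O`, labelled `O=C[C:9](Br)=[CH2:1]`, where C9 bears bromine and the aldehyde group and C1 is a methylene end. Read from the drawn structures, C5-C1 forms and C3-C9 forms. C5-C8 drops to a single bond, C6-C3 drops to a single bond, and C1-C9 drops to a single bond, while C8-C6 rises to a double bond. The product is the bicyclic aldehyde `O=C[C@]1(Br)C[C@]2(Cl)C=C[C@H]1C2`, in which the chlorine stands on a bridgehead carbon.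

The saddle point and the minima on both sides were optimised at B3LYP-D3(BJ)/def2-SVP in the gas phase; each further level is a single point on those geometries. How high is the barrier of this step, and by how much does the number differ when another level evaluates the same set of structures? The convention comes before any energy: barriers are counted from the separated molecules; unless something else is named they are given in electronic energy, in the gas phase, at B3LYP-D3(BJ)/def2-SVP.

The shifts are taken functional by functional, starting from the level of the geometries. For the plain parent of that level, in electronic energy in the gas phase, the change from B3LYP-D3(BJ)/def2-SVP to B3LYP/6-31G(d)//B3LYP-D3(BJ)/def2-SVP raises the barrier, counted from the separated molecules, by 10.9 kcal/mol. With the next functional in the same basis set, in electronic energy in the gas phase, the change from B3LYP-D3(BJ)/def2-SVP to M06-2X/6-31G(d)//B3LYP-D3(BJ)/def2-SVP raises the barrier, counted from the separated molecules, by 2.8 kcal/mol. With the triple-zeta basis set, in electronic energy in the gas phase, the change from B3LYP-D3(BJ)/def2-SVP to M06-2X/def2-TZVP//B3LYP-D3(BJ)/def2-SVP raises the barrier, counted from the separated molecules, by 6.6 kcal/mol. For the fourth level, in electronic energy in the gas phase, the change from B3LYP-D3(BJ)/def2-SVP to PBE0-D3(BJ)/def2-TZVP//B3LYP-D3(BJ)/def2-SVP raises the barrier, counted from the separated molecules, by 1.6 kcal/mol. For the remaining level, in electronic energy in the gas phase, the change from B3LYP-D3(BJ)/def2-SVP to ωB97X-D/def2-SVP//B3LYP-D3(BJ)/def2-SVP raises the barrier, counted from the separated molecules, by 4.6 kcal/mol.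

What, then, are the barriers themselves? In the same order of levels, the barrier in electronic energy above the separated molecules in the gas phase, always with the saddle point and the minima on both sides as optimised at B3LYP-D3(BJ)/def2-SVP, comes to 5.5 kcal/mol at B3LYP-D3(BJ)/def2-SVP, 16.4 kcal/mol at B3LYP/6-31G(d), 8.3 kcal/mol at M06-2X/6-31G(d), 12.1 kcal/mol at M06-2X/def2-TZVP, 7.2 kcal/mol at PBE0-D3(BJ)/def2-TZVP and 10.1 kcal/mol at ωB97X-D/def2-SVP.

What does the step release at each of these levels? The optimisation level yields a reaction energy in electronic energy between the separate, relaxed molecules of the two sides at B3LYP-D3(BJ)/def2-SVP in the gas phase that comes to -29.7 kcal/mol. Next in the order stands a reaction energy in electronic energy between the separate, relaxed molecules of the two sides at B3LYP/6-31G(d)//B3LYP-D3(BJ)/def2-SVP in the gas phase that comes to -20.1 kcal/mol. The single points then give a reaction energy in electronic energy between the separate, relaxed molecules of the two sides at M06-2X/6-31G(d)//B3LYP-D3(BJ)/def2-SVP in the gas phase that comes to -35.1 kcal/mol, and also a reaction energy in electronic energy between the separate, relaxed molecules of the two sides at M06-2X/def2-TZVP//B3LYP-D3(BJ)/def2-SVP in the gas phase that comes to -28.6 kcal/mol. The fourth level has a reaction energy in electronic energy between the separate, relaxed molecules of the two sides at PBE0-D3(BJ)/def2-TZVP//B3LYP-D3(BJ)/def2-SVP in the gas phase that comes to -33.2 kcal/mol. The series closes with a reaction energy in electronic energy between the separate, relaxed molecules of the two sides at ωB97X-D/def2-SVP//B3LYP-D3(BJ)/def2-SVP in the gas phase that comes to -35.2 kcal/mol.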